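Let us put the step on the board and look at it for a while: `COC(=O)[C:4](/[CH:7]=[N:3]/c1cccc(F)c1)=[N+:6]=[N-:9]>>COC(=O)[c:4]1[cH:7][n:3](-c2cccc(F)c2)[n:9][n:6]1`. The forecaster thought at once of the imine nitrogen N3 swinging onto the terminal diazo nitrogen N9. The step drawn here, read from left to right, is a ring closure of an alpha-diazoimine to a 1,2,3-triazole.

Let us read the drawing slowly. N3 carries the fluorinated phenyl ring, and C4 carries the ester group. C7 stands between C4 and N3, while the diazo unit runs from C4 through N6 to N9. The product is drawn with a five-membered ring. Its ring atoms are C4, C7, N3, N9 and N6, and N3-N9 is the one bond that forms.

Now we follow the forecaster from the drawing toward a result. The forecaster reasoned that the imine as drawn would leave the N3 lone pair on the same side as the diazo group. It pictured the chain as planar and conjugated. It expected N3 to reach N9 by a small pivot, with no isomerization needed first. The forecaster argued that an aromatic ring and a strong new bond should make the step strongly downhill. From that it expected an early transition state with N3-N9 still long. It also judged that a lone pair already in place should keep the barrier down.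

Let us leave the reasoning there and open the calculation. We need an energy scale first, and we fix it once. Unless something else is named, an energy here is an electronic energy at ωB97M-V/def2-TZVP on geometries from B3LYP-D3(BJ)/def2-SVP in the gas phase, and a barrier is counted from the minimum at the reactant end of the path.

With the scale agreed, we go to the top of the path. The calculation gives a barrier of 9.9 kcal/mol in electronic energy above the minimum at the reactant end of the path at ωB97M-V/def2-TZVP//B3LYP-D3(BJ)/def2-SVP in the gas phase. The blind forecast of 14.0 kcal/mol for the barrier in electronic energy above the minimum at the reactant end of the path at ωB97M-V/def2-TZVP//B3LYP-D3(BJ)/def2-SVP in the gas phase came out 4.1 kcal/mol too high.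

Now we look across the whole step, and we write down a -17.7 kcal/mol reaction energy in electronic energy between the minima at the two ends of the path at ωB97M-V/def2-TZVP//B3LYP-D3(BJ)/def2-SVP in the gas phase.

The new bond is the next thing to measure. In the optimised structures we find N3-N9 at 1.36 Å at the product end of the path and N3-N9 at 2.24 Å at the transition state. The forecast of 2.05 Å for N3-N9 came out 0.19 Å too short.

We have one more convention to agree on for what comes next: bond orders are Wiberg bond orders in the IAO basis and charges are IAO charges, at B3LYP-D3(BJ)/def2-SVP. Let us begin with the two atoms that join. The imine nitrogen has N3 with a charge of -0.29 e at the reactant end of the path and N3 with a charge of -0.23 e at the transition state. The terminal nitrogen of the diazo unit has N9 with a charge of -0.02 e at the reactant end of the path and N9 with a charge of -0.01 e at the transition state.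

Then we go around the ring atoms bond by bond. We find N3-N9 with a bond order of 0.32 and C7-C4 with a bond order of 1.18. Beside them on the board we write N3-C7 with a bond order of 1.68 and N6-N9 with a bond order of 2.26. N3-N9 has made 23% of its change in bond order.

So what does the transition state look like? The blind forecast that the transition state would be early holds: this is an early transition state.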